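How high is the barrier of this step, and from where is it counted?

Start with the groups around the reacting atoms in `COC[C@@H](C)[CH:4]=[O+:5][BH-:8](C)C>>COC[C@@H](C)[CH2:4][O:5][B:8](C)C`. On the left, B8 carries two methyl groups and H8, and it is bound to O5. C4 is double-bonded to O5, and it carries one hydrogen and a carbon bearing a methyl group and a methoxymethyl group. B8 has a formal negative charge and O5 a formal positive one; on the right, both charges are gone. H8 moves from B8 to C4: H8-C4 forms, B8-H8 breaks, and C4-O5 drops to a single bond.

The step drawn here, read from left to right, is a hydride shift from boron to carbon in the Lewis adduct of a borane and a carbonyl compound.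

A forecaster with the structures alone would reason like this. The forecaster reasoned that the two methyl groups on boron would make H8 quite hydridic. It reasoned that binding of O5 to boron would make C4 strongly electrophilic. The forecaster thought that bending the boron-oxygen-carbon angle would keep the barrier from being negligible. The forecaster expected a strongly downhill step. It reasoned that a weak boron-hydrogen bond and a carbon-oxygen pi bond would give way to a strong carbon-hydrogen bond and a very strong boron-oxygen bond. It reasoned that the loss of charge separation would bring further relief. The forecaster judged that a mild Lewis acid at boron would leave the starting adduct weakly stabilised.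

Now to the calculation. What follows is electronic energy at ωB97M-V/def2-TZVP on geometries from B3LYP-D3(BJ)/def2-SVP in the gas phase wherever nothing else is named, with each barrier counted from the reactant at its lowest located minimum. For this saddle point the calculation gives a barrier of 11.4 kcal/mol in electronic energy above the reactant at its lowest located minimum at ωB97M-V/def2-TZVP//B3LYP-D3(BJ)/def2-SVP in the gas phase. The blind forecast of 12.0 kcal/mol for the barrier in electronic energy above the reactant at its lowest located minimum at ωB97M-V/def2-TZVP//B3LYP-D3(BJ)/def2-SVP in the gas phase was 0.6 kcal/mol too high, which counts as a hit.

Now your second question, the starting point. The path offers a starting point of its own, and the climb from there comes to a barrier of 11.4 kcal/mol in electronic energy above the minimum at the reactant end of the path at ωB97M-V/def2-TZVP//B3LYP-D3(BJ)/def2-SVP in the gas phase.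

Next comes the level of theory. Keeping the structures of the saddle point and of the minima on both sides as B3LYP-D3(BJ)/def2-SVP gave them, the barrier in electronic energy above the reactant at its lowest located minimum in the gas phase is 11.9 kcal/mol at B3LYP-D3(BJ)/def2-SVP, 13.8 kcal/mol at B3LYP/6-31G(d), 11.3 kcal/mol at M06-2X/6-311+G(d,p), 10.3 kcal/mol at PBE0-D3(BJ)/def2-TZVP and 11.4 kcal/mol at ωB97M-V/def2-TZVP. Each shift is read against the level that produced the geometries. Start with the smallest basis on the list: in electronic energy in the gas phase, the change from B3LYP-D3(BJ)/def2-SVP to B3LYP/6-31G(d)//B3LYP-D3(BJ)/def2-SVP raises the barrier, counted from the reactant at its lowest located minimum, by 1.9 kcal/mol (this shift includes the effect of dropping the dispersion correction). Then, in electronic energy in the gas phase, the change from B3LYP-D3(BJ)/def2-SVP to PBE0-D3(BJ)/def2-TZVP//B3LYP-D3(BJ)/def2-SVP lowers the barrier, counted from the reactant at its lowest located minimum, by 1.6 kcal/mol. The remaining case is this: in electronic energy in the gas phase, the change from B3LYP-D3(BJ)/def2-SVP to M06-2X/6-311+G(d,p)//B3LYP-D3(BJ)/def2-SVP moves the barrier, counted from the reactant at its lowest located minimum, by 0.6 kcal/mol, which counts as about the same.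

Where does the step lead? The path ends with a reaction energy of -45.8 kcal/mol in electronic energy between the minima at the two ends of the path at ωB97M-V/def2-TZVP//B3LYP-D3(BJ)/def2-SVP in the gas phase. It also carries a reaction energy of -45.9 kcal/mol in electronic energy between the minima at the two ends of the path at B3LYP-D3(BJ)/def2-SVP in the gas phase. The calculation adds a reaction energy of -45.8 kcal/mol in electronic energy between the separate, relaxed molecules of the two sides at ωB97M-V/def2-TZVP//B3LYP-D3(BJ)/def2-SVP in the gas phase. The blind forecast of -28.0 kcal/mol for the reaction energy in electronic energy between the separate, relaxed molecules of the two sides at ωB97M-V/def2-TZVP//B3LYP-D3(BJ)/def2-SVP in the gas phase was 17.8 kcal/mol too high.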